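The question is which bonds change in the step `[F:1][C:2][F:4].CCOC(C)(C)[C:5]#[CH:9]>>CCOC(C)(C)[C:5]1=[CH:9][C@:2]1([F:1])[F:4]`, and how high its barrier is.

C2 is the carbene carbon of `[F:1][C:2][F:4]`: it is bonded to two fluorine atoms, F1 and F4, and to nothing else. The partner `[CH:9]#[C:5]C(C)(C)OCC` is a terminal alkyne. Its end carbon C9 bears one hydrogen, and its inner carbon C5 bears a saturated carbon that carries two methyl groups and an ethoxy group. The step drawn here, read from left to right, is an addition of a singlet carbene to an alkyne (a cyclopropene forms).

Two bonds form, C2-C9 and C2-C5, and both of them start from the one carbene carbon. C9-C5, drawn as a triple bond in the alkyne, drops to a double bond. The product `CCOC(C)(C)[C:5]1=[CH:9][C:2]1([F:1])[F:4]` contains a new three-membered carbocycle made of C2, C5 and C9. In that ring C2 is a saturated carbon bearing F1 and F4, C9 bears its hydrogen, and C5 bears the ether side chain.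

Counted from the separated molecules: electronic energies, gas phase, geometries from B3LYP-D3(BJ)/def2-SVP throughout. Between B3LYP-D3(BJ)/def2-SVP and ωB97M-V/def2-TZVP this step's barrier moves by +7.0 kcal/mol: from 4.9 kcal/mol to 11.9 kcal/mol. Of its class 82 steps are computed alike: for them that move has a median of +6.8 kcal/mol, and eight of ten lie between +5.7 kcal/mol and +7.5 kcal/mol: this step lies inside that span. What carries over to a next step computed alike is the barrier at B3LYP-D3(BJ)/def2-SVP plus the class's median, with an allowance of 1.1 kcal/mol, as an estimate of the barrier at ωB97M-V/def2-TZVP: the sum lay that near in eight of ten or more of the steps counted. This step's own barriers, 4.9 kcal/mol at B3LYP-D3(BJ)/def2-SVP and 11.9 kcal/mol at ωB97M-V/def2-TZVP, differ by 7.0 kcal/mol; with the median added the sum reads 11.7 kcal/mol and misses by 0.2 kcal/mol: within the allowance. This step is one of the 82 steps counted.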